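The forecaster thought first of the silyl group and of the ring that carries it. The step as drawn is `Clc1cccc([C:9]2=[CH:4][C@@H:7]([SiH3:5])[CH:3]=[CH:8]2)c1>>Clc1cccc([C:9]2=[CH:8][C@H:3]([SiH3:5])[CH:7]=[CH:4]2)c1`. The step drawn here, read from left to right, is a [1,5]-sigmatropic shift of a silyl group around a cyclopentadiene ring.

What can be read off the drawing? The ring has five carbons, in the order C9, C4, C7, C3 and C8. In the reactant Si5 stands on C7, the one saturated ring carbon, and the chlorophenyl ring stands on C9. C4 and C8 each carry one hydrogen, and C9 carries none. The ring double bonds lie at C9-C4 and C3-C8. In the product Si5 stands on C3, the neighbour of C7, and the double bonds lie at C8-C9 and C7-C4. The silyl group keeps its three hydrogens on both sides. So Si5-C7 breaks and Si5-C3 forms. C7-C4 and C8-C9 each rise to a double bond, and C3-C8 and C9-C4 each drop to a single bond.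

How easy should the move be? The forecaster reasoned that silicon could bridge the two carbons comfortably. It thought the size of silicon would help, along with its long polarizable bond to carbon and its empty low-lying orbitals. It argued that the five-membered ring would keep its pi system nearly intact on the way. The forecaster concluded that the climb should be easy for a silyl group, and it guessed one figure for the barrier.

What should the saddle point look like? The forecaster pictured silicon above the ring, between the two carbons it would exchange. It reasoned that the pseudo-symmetry of the ring should make the two ends of the migration alike. Si5-C7 and Si5-C3 should then be equal in length at the transition state, each stretched beyond a normal silicon-carbon single bond. The forecaster guessed one distance for both. It concluded that equal lengths would go with a central transition state.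

Now the calculation. Unless something else is named, an energy here is an electronic energy at ωB97M-V/def2-TZVP on geometries from B3LYP-D3(BJ)/def2-SVP in the gas phase, and a barrier is counted from the reactant at its lowest located minimum. How do the two sides of the step compare? The calculation finds a -0.1 kcal/mol reaction energy in electronic energy between the separate, relaxed molecules of the two sides at ωB97M-V/def2-TZVP//B3LYP-D3(BJ)/def2-SVP in the gas phase. And how high is the pass between them? The climb comes out as a 12.7 kcal/mol barrier in electronic energy above the reactant at its lowest located minimum at ωB97M-V/def2-TZVP//B3LYP-D3(BJ)/def2-SVP in the gas phase. The blind forecast of 15.0 kcal/mol for the barrier in electronic energy above the reactant at its lowest located minimum at ωB97M-V/def2-TZVP//B3LYP-D3(BJ)/def2-SVP in the gas phase lies 2.3 kcal/mol over the calculated value.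

Does anything lie between the two ends? The path has a single stage. Its saddle point carries a single imaginary frequency of 370i cm-1.

How far does the old bond stretch on the way up? The drawn reactant has an Si5-C7 distance of 1.92 Å at the reactant end of the path, and the saddle point has an Si5-C7 distance of 2.16 Å at the transition state. The forecast of 2.25 Å for Si5-C7 is 0.09 Å longer than the calculated value and counts as a hit.

And the new bond? The saddle point has an Si5-C3 distance of 2.16 Å. The forecast of 2.25 Å for Si5-C3 is 0.09 Å longer than the calculated value and counts as a hit. The path closes with an Si5-C3 distance of 1.92 Å at the product end of the path.

Where does the charge sit along the way? Bond orders are Wiberg bond orders in the IAO basis and charges are IAO charges, at B3LYP-D3(BJ)/def2-SVP. Silicon carries 0.65 e on Si5 at the reactant end of the path and 0.68 e on Si5 at the transition state. The carbon it leaves has -0.35 e on C7 at the reactant end of the path and -0.24 e on C7 at the transition state. The carbon it goes to has -0.15 e on C3 at the reactant end of the path and -0.24 e on C3 at the transition state.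

What do the bonds to silicon look like at the saddle point? They show a bond order of 0.43 for Si5-C3 and a bond order of 0.42 for Si5-C7.

Does the ring take part in the same motion? Its bonds show a bond order of 1.35 for C7-C4 and a bond order of 1.35 for C3-C8. Beside them stand a bond order of 1.39 for C8-C9 and a bond order of 1.39 for C9-C4.

How far has each silicon bond come? Si5-C3 has made 50% of its change in bond order, and Si5-C7 has made 50% of its change in bond order. The motion at the saddle point can be read as well: of the stretching of the two forming and breaking bonds in the imaginary mode, Si5-C3 makes up 50%. The two forming and breaking bonds have made 50% of their change in bond order on average at the transition state.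

That leaves the position of the saddle point on the path. The blind forecast that the transition state would be central holds: the saddle point is central.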